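A: In `CO[C:6](=[O:3])[N-:5][N+:7]#[C:1]c1cc(F)cc(F)c1>>CO[c:6]1[o:3][c:1](-c2cc(F)cc(F)c2)[n:7][n:5]1`, which bonds have to be made and broken between the labelled atoms, with C1-O3 as the new one, and what does the barrier of this step come to?

B: As drawn, from left to right, this step is a ring closure of an N-acyl nitrile imine to a 1,3,4-oxadiazole. The ring closes through the carbonyl oxygen of the alkoxycarbonyl group on nitrogen, not through that group's alkoxy oxygen.

The bond to be made is C1-O3, and the drawing has none to break outright. In the reactant, C1 stands at the end of an open chain, held to N7 by a triple bond, and it carries a phenyl ring with a fluorine on each of the two meta positions. N7 bears a formal positive charge and is joined to N5, which bears a formal negative charge. N5 is joined in turn to C6, the carbon of the methoxycarbonyl group. C6 holds O3 by a double bond and also carries the methoxy group. The chain of atoms O3, C6, N5, N7 and C1 has O3 and C1 as its two ends, so the new bond closes a ring of five atoms. As drawn, C6-O3 drops to a single bond and N5-C6 rises to a double bond. C1-N7 goes from a triple bond in the reactant to a double bond in the product. In the product, N5 and N7 bear no formal charge, and every atom of the molecule is drawn neutral.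

The structures are the gas-phase ones throughout, and a solvent model is laid on them in single-point calculations; all barriers rest on electronic energies from B3LYP-D3(BJ)/def2-SVP; the zero of every barrier is the reactant at its lowest located minimum. The barrier of this step is 11.4 kcal/mol in the gas phase, 12.1 kcal/mol in a conductor-like polarizable continuum model of toluene: the change of medium shifts the barrier by +0.7 kcal/mol. Among the steps counted for the class, 134 in all, eight of ten shifts lie from +0.3 kcal/mol to +1.0 kcal/mol, around a median of +0.8 kcal/mol; this step belongs to those counted and lies within that span. If a further step of this class is in question, the class's rule gives that step's barrier in the conductor-like model of toluene as the one in the gas phase plus 0.8 kcal/mol; the margin on that is 0.5 kcal/mol, the farthest that the span runs from its median; the margin speaks of the shift alone and leaves open whether the continuum model is right; at 0.5 kcal/mol the margin is over half of the median's 0.8 kcal/mol: the rule says which way the barrier shifts rather than how far. For the step at hand, 11.4 kcal/mol plus 0.8 kcal/mol gives 12.2 kcal/mol; in the conductor-like model of toluene the calculation finds 12.1 kcal/mol; the two lie 0.1 kcal/mol apart, inside the margin; with nothing added the gap would be 0.7 kcal/mol.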